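An indole carbon and a fluorine-bearing benzene ring flank the amide of case A, `[NH:3]([C:4]([c:1]1c2ccccc2n(C(=O)C)[cH:2]1)=[O:6])[c:8]1[cH:7]c(ccc1F)C(O)=O`: the carbonyl carbon C4 is bonded to C1, a ring carbon of an indole whose nitrogen bears an acetyl group, and the amide nitrogen N3 holds hydrogen H3 and the benzene ring entered at C8. That benzene ring carries fluorine on the ring carbon beside C8, while C7 on its other flank bears hydrogen and neighbours the ring carbon with a carboxylic acid. In case B, `c1(O)[c:11]([NH:13][C:12](=[O:10])\C=C(/C=C/C=C(/C=C/C2=C([C@H](CCC2(C)C)n2ccnc2)C)C)C)cccc1`, the carbonyl carbon C12 is bonded to an alkene carbon at the end of a polyene chain, and the amide nitrogen N13 holds hydrogen H13 and the benzene ring entered at C11, which has a hydroxy group on the ring carbon beside it. In each the step is a rotation about the bond from carbon to nitrogen of an N-aryl amide. Alike in both drawings are the carbonyl oxygen on the axis carbon, the hydrogen on the axis nitrogen and a benzene ring on that nitrogen with a substituent at its flank. Different are the carbon on the carbonyl side, an aromatic ring member in case A and a chain alkene member in case B, and the flanking substituent, fluorine in case A and hydroxy in case B. The source of coordinates and energies is OrbMol v2, which is a neural network potential. In the first minimum C8 of case A stands on the side of O6, and in the second minimum H3 does. In the first minimum C4-N3 of case A is 1.38 Å, at the transition state 1.45 Å, in the second minimum 1.38 Å. The sum of the three bond angles at N3 of case A moves from 359° through about 340° at the saddle to 360°. At the saddle point C8 and H3 of case A straddle the carbonyl plane and lean toward O6. C1-C4 of case A turns as well on the way. In the first minimum the twist about C1-C4 (zero when flat) of case A is about 25°, at the transition state about 5°, in the second minimum about 30°. The group joined through N3-C8 of case A turns as well. The departure from flat about N3-C8 of case A goes from about 15° in the first minimum to about 35° at the saddle point and to about 35° in the second minimum. In the first minimum C11 of case B stands on the side of O10, and in the second minimum H13 does. C12-N13 of case B goes from 1.37 Å in the first minimum to 1.45 Å in the transition state and to 1.38 Å in the second minimum. A turn about N13-C11 of case B comes with the motion. Values are gas-phase electronic energy, counted from the starting minimum. The path crosses a saddle point 10.5 kcal/mol above the start for case A, and the companion path has a barrier of 15.7 kcal/mol for case B. Each barrier comes from one starting conformer only. Counted from the start, the final form of case A is 2.4 kcal/mol higher. OrbMol v2 imitates ωB97M-V/def2-TZVPD. The step of case B ends 3.3 kcal/mol above its start. Each molecule has one computed transition state here, and more may exist. The same profile gives a return barrier of case A of 8.1 kcal/mol. The molecules differ in more than the groups beside the axis. Case A keeps an acetyl group and a carboxylic acid at its periphery, whereas case B ends its polyene chain in a cyclohexene ring with an imidazole attached through a ring nitrogen. Case B has the higher barrier, 5.2 kcal/mol above that of case A.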